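In `C[C:7]#[C:6][CH2:8][O:1][S@@:5](=O)C1CC1>>C[C:7](=[C:6]=[CH2:8])[S:5](=O)(C1CC1)=[O:1]` one bond has to be made, C7-S5, and one has to be broken, C8-O1. On the left, O1 bridges C8 and S5, and S5 also carries a cyclopropyl ring and an oxo oxygen. The alkyne C7-C6 is attached to C8 through C6, and C7 bears a methyl group. On the right, S5 is bonded to C7 and still carries the cyclopropyl ring, while O1 is bonded to S5 alone. The sulfur atom ends up on C7, the alkyne carbon remote from C8, which held the oxygen. C6-C8 rises to a double bond, and O1-S5 rises to a double bond. C7-C6, drawn triple on the left, is drawn double on the right. At the transition state the reacting atoms S5, O1, C8, C6 and C7 form a ring of five atoms. As drawn, from left to right, this step is a [2,3] rearrangement of a propargyl sulfinate to an allenyl sulfone.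

Several questions are open at this point. How high is the saddle point above the reactant end of the path? How far does that number move when the energy is evaluated in another way, and how far when the medium changes? Where, in energy, does the path end?

One saddle point can be quoted as several different numbers, all of them correct. A stated convention has to come ahead of any of them. The setting, unless another is named: electronic energy, ωB97M-V/def2-TZVP//B3LYP-D3(BJ)/def2-SVP, the gas phase, with a barrier measured from the minimum at the reactant end of the path. The calculation assigns the step a 29.6 kcal/mol barrier above the minimum at the reactant end of the path, in electronic energy at ωB97M-V/def2-TZVP//B3LYP-D3(BJ)/def2-SVP in the gas phase.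

What happens to that figure when the atoms stay where they are and only the evaluation of the energy changes? Level after level on the same structures (the saddle point and the minima on both sides, from B3LYP-D3(BJ)/def2-SVP), the barrier in electronic energy above the minimum at the reactant end of the path in the gas phase reads 35.2 kcal/mol at B3LYP-D3(BJ)/def2-SVP, 33.2 kcal/mol at M06-2X/def2-TZVP, 24.3 kcal/mol at PBE0-D3(BJ)/def2-TZVP, 29.3 kcal/mol at ωB97X-D/def2-TZVP and 29.6 kcal/mol at ωB97M-V/def2-TZVP. Each of these values can also be set against the level that supplied the geometries. Taking that reference, from B3LYP-D3(BJ)/def2-SVP to M06-2X/def2-TZVP//B3LYP-D3(BJ)/def2-SVP the barrier, counted from the minimum at the reactant end of the path, falls by 2.0 kcal/mol; both barriers are in electronic energy in the gas phase. The same reference serves for the next comparison: from B3LYP-D3(BJ)/def2-SVP to ωB97X-D/def2-TZVP//B3LYP-D3(BJ)/def2-SVP the barrier, counted from the minimum at the reactant end of the path, falls by 5.9 kcal/mol; both barriers are in electronic energy in the gas phase. A third comparison has that reference too: from B3LYP-D3(BJ)/def2-SVP to PBE0-D3(BJ)/def2-TZVP//B3LYP-D3(BJ)/def2-SVP the barrier, counted from the minimum at the reactant end of the path, falls by 10.9 kcal/mol; both barriers are in electronic energy in the gas phase.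

How does a surrounding continuum act on the same saddle point? Going from the gas phase to a conductor-like polarizable continuum model of acetonitrile at B3LYP-D3(BJ)/def2-SVP, in electronic energy, lowers the barrier, counted from the minimum at the reactant end of the path, by 2.0 kcal/mol. With the second model of that solvent, going from the gas phase to the SMD (solvation model based on density) continuum model of acetonitrile at B3LYP-D3(BJ)/def2-SVP, in electronic energy, lowers the barrier, counted from the minimum at the reactant end of the path, by 2.6 kcal/mol. Turning to the other solvent, going from the gas phase to a conductor-like polarizable continuum model of toluene at B3LYP-D3(BJ)/def2-SVP, in electronic energy, lowers the barrier, counted from the minimum at the reactant end of the path, by 1.1 kcal/mol. With its companion model, going from the gas phase to the SMD (solvation model based on density) continuum model of toluene at B3LYP-D3(BJ)/def2-SVP, in electronic energy, moves the barrier, counted from the minimum at the reactant end of the path, by 0.8 kcal/mol: the two values count as about the same.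

That leaves the far end of the path, where the sulfone stands.

The step has a reaction energy that comes to 0.9 kcal/mol between the minima at the two ends of the path, in electronic energy at B3LYP-D3(BJ)/def2-SVP in the gas phase. The path shows a reaction energy that comes to -11.6 kcal/mol between the minima at the two ends of the path, in electronic energy at ωB97M-V/def2-TZVP//B3LYP-D3(BJ)/def2-SVP in the gas phase.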